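How high is the barrier of the step drawn as `c1c(-n2c(cc(n2)[C@@:6]([O-:11])(OCC(F)(F)F)[NH2+:10]CCC)-c2cc3c(s2)cccc3)ccc(c1)S(N)(=O)=O.c1[nH:3][c:4](=[O:2])ccc1>>c1c2c(ccc1)sc(-c1cc([C@:6]([NH:10]CCC)(OCC(F)(F)F)[OH:11])nn1-c1ccc(S(=O)(=O)N)cc1)c2.c1c[n:3][c:4]([OH:2])cc1`? What happens here is a proton relay through 2-pyridone that turns a zwitterionic tetrahedral adduct into the neutral form.

Read the left side first. In the substrate, C6 carries N10, O11, the trifluoroethoxy oxygen and a carbon of the pyrazole ring. N10 bears a propyl group and the formal positive charge, and H10 is one of its hydrogens. O11 bears the formal negative charge. In the pyridone, H3 sits on the ring nitrogen N3, and C4, next to N3, carries the carbonyl oxygen O2.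

Now the right side. N10 is a neutral amine nitrogen, O11 is a hydroxyl oxygen bearing the former H3, and the pyridone has become the hydroxypyridine, with the former H10 on O2 and N3 bare of hydrogen. Two bonds form, O11-H3 and H10-O2, and two break, N10-H10 and N3-H3. In the drawing, O2-C4 becomes single.

Each bond that has to break joins a nitrogen to a hydrogen, and the optimised reactant has N10-H10 at 1.05 Å in the path's first minimum and N3-H3 measuring 1.05 Å at the reactant end of the path. How do these two compare at the saddle point? N3-H3 at the transition state, 1.29 Å, is longer than N10-H10, 1.22 Å. And the two new bonds to oxygen? H10-O2 in the transition structure, 1.29 Å, is longer than O11-H3, 1.19 Å. In the product the calculation shows O11-H3 of length 0.99 Å at the path's product end and H10-O2 measuring 1.00 Å at the end of the path.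

What bonding do those distances carry at the saddle point? GFN2-xTB provided the bond orders, of Wiberg's kind. Around H3, the structure shows an N3-H3 bond order of 0.42 at the saddle point and an O11-H3 bond order of 0.45. Around H10, it shows an N10-H10 bond order of 0.52 and an H10-O2 bond order of 0.36. Two other bonds stand beside the exchanged hydrogens: C6-O11 in the substrate and O2-C4 in the pyridone. What bond orders do they have in that structure? They come to a C6-O11 bond order of 1.12 and an O2-C4 bond order of 1.34.

That leaves the energy. The source of geometries and energies is a neural network potential, OrbMol v2. Counting starts at the path's first minimum, with gas-phase free energy (1 atm, 298 K, low modes treated after Grimme), unless said otherwise; in that minimum the molecules lie together as one complex. This step has a barrier of 2.5 kcal/mol. What balance does it strike between its two sides? The calculation gives a -2.9 kcal/mol reaction energy between the path's two minima, with the products together as one complex. The path was followed from one starting conformer. The potential was built to copy ωB97M-V with def2-TZVPD. The energy of the saddle point was lowered by three tenths of a kcal/mol, a correction fitted to DFT on similar steps.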